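At the reactant end of the path stand two molecules, and the reaction as drawn joins them: `CC(=O)[N-:4][N+:6](C)=[CH2:1].Brc1ccc([C:5]#[CH:8])cc1>>CC(=O)[N:4]1[N:6](C)[CH2:1][C:5](c2ccc(Br)cc2)=[CH:8]1`. One molecule carries an acetyl group on N4, which bears the formal negative charge. N4 is bonded to N6, which bears a methyl group and the formal positive charge, and N6 is double-bonded to the methylene carbon C1. The other molecule has a triple bond between C5 and C8: C5 carries the bromophenyl ring, and C8 is the terminal carbon with its hydrogen. In these two molecules nothing yet links C1 to C5 or N4 to C8.

Two bonds form: C1-C5 and N4-C8. C1-N6 drops to a single bond. C5-C8 is drawn triple in the reactant and double in the product. The drawn product holds a five-membered ring. Its acetyl group stays on N4, its methyl group on N6 and the bromophenyl ring on C5. As drawn, from left to right, this step is a 1,3-dipolar cycloaddition of an azomethine imine to an alkyne.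

What follows is electronic energy at B3LYP-D3(BJ)/def2-SVP in the gas phase, with each barrier counted from the complex of the two partners, wherever nothing else is named. The bond orders are of Wiberg's kind, in the IAO basis and the charges are IAO charges. The atoms to watch are the pairs C1 and C5, N4 and C8. At 25% of the stretch of the path in which the bonds change, the electronic energy at B3LYP-D3(BJ)/def2-SVP in the gas phase is 8.9 kcal/mol above the complex of the two partners, with C1-C5 at 2.53 Å (bond order 0.13), N4-C8 at 2.27 Å (0.20).

Where on this stretch does the transition state lie? The transition state is reached at 37% of the stretch of the path in which the bonds change. The climb to that saddle point comes out as a 10.0 kcal/mol barrier in electronic energy above the complex of the two partners at B3LYP-D3(BJ)/def2-SVP in the gas phase. Beside it stands a 13.6 kcal/mol barrier in electronic energy above the complex of the two partners at ωB97M-V/def2-TZVP//B3LYP-D3(BJ)/def2-SVP in the gas phase.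

How far have the two forming bonds come at that saddle point, counted in bond order? The two forming bonds have made 26% of their change in bond order at the transition state, on average: by that measure (under 40% early, over 60% late) it is early; where it lies on the way, in per cent of the stretch, is another measure.

Which of the two, C1-C5 or N4-C8, has come further there? At the transition state, N4-C8 and C1-C5 are about equally far along.

And across the whole stretch, do C1-C5 and N4-C8 change together or one after the other? Along the path C1-C5 and N4-C8 change together. Along the path the bonds change in one stage. C1-C5 reaches half of its change at 55% of the stretch of the path in which the bonds change, and N4-C8 reaches half of its change at 55% of that stretch.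

Back to C1-C5 and N4-C8, the two bonds that form. At 98% of the stretch of the path in which the bonds change, the electronic energy at B3LYP-D3(BJ)/def2-SVP in the gas phase is 41.8 kcal/mol below the complex of the two partners, with C1-C5 at 1.54 Å (bond order 0.96), N4-C8 at 1.47 Å (1.04).

The point at 98% of that stretch is not the path's end: its energy stands 19.8 kcal/mol above the minimum at the product end of the path. The whole path carries a -61.6 kcal/mol reaction energy in electronic energy between the minima at the two ends of the path at B3LYP-D3(BJ)/def2-SVP in the gas phase.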